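In the labelled reaction `COC(=O)[C:3](/[CH:9]=[CH:6]/c1c(F)c(F)c(F)c(F)c1F)=[N+:5]=[N-:1]>>COC(=O)[C:3]1=[CH:9][C@@H:6](c2c(F)c(F)c(F)c(F)c2F)[N:1]=[N:5]1`, C3 is the carbon of the diazo unit, and it carries a methyl ester group as well as a vinyl chain. C9 is the chain's carbon bonded to C3, and C6, at the end of the chain, bears a pentafluorophenyl ring. N5, bonded to C3, bears the formal positive charge, and N1, the terminal nitrogen, bears the formal negative charge. As drawn, from left to right, this step is a 1,5-electrocyclisation of a vinyldiazo compound to a 3H-pyrazole. The new bond is C6-N1, and it closes a five-membered ring of C3, C9, C6, N1 and N5. As drawn, C6-C9 and C3-N5 drop to single bonds and C9-C3 rises to a double bond. In the ring, C6 holds hydrogen and the pentafluorophenyl ring besides its bonds to C9 and N1.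

The saddle point and the minima on both sides were optimised at B3LYP-D3(BJ)/def2-SVP, and every other level in this account is a single point on those geometries. How high is the barrier to this ring closure at each level? How far apart do the levels place the ring and the open chain? From here on, unless something else is named, an energy here is an electronic energy at B3LYP-D3(BJ)/def2-SVP in the gas phase, and a barrier is counted from the minimum at the reactant end of the path. For the closure of C6-N1, the calculation gives a barrier in electronic energy above the minimum at the reactant end of the path at B3LYP-D3(BJ)/def2-SVP in the gas phase that comes to 27.8 kcal/mol. The series of single points opens with a barrier in electronic energy above the minimum at the reactant end of the path at B3LYP-D3(BJ)/6-31G(d)//B3LYP-D3(BJ)/def2-SVP in the gas phase that comes to 25.3 kcal/mol. A second functional enters with a barrier in electronic energy above the minimum at the reactant end of the path at M06-2X/6-31G(d)//B3LYP-D3(BJ)/def2-SVP in the gas phase that comes to 29.4 kcal/mol. The same method with another basis set brings a barrier in electronic energy above the minimum at the reactant end of the path at M06-2X/def2-TZVP//B3LYP-D3(BJ)/def2-SVP in the gas phase that comes to 31.4 kcal/mol. A third functional supplies a barrier in electronic energy above the minimum at the reactant end of the path at PBE0-D3(BJ)/def2-SVP//B3LYP-D3(BJ)/def2-SVP in the gas phase that comes to 27.9 kcal/mol. A fourth, with its own basis set, supplies a barrier in electronic energy above the minimum at the reactant end of the path at ωB97M-V/def2-TZVP//B3LYP-D3(BJ)/def2-SVP in the gas phase that comes to 27.9 kcal/mol.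

Now the two minima. The ring closure carries an 8.6 kcal/mol reaction energy in electronic energy between the minima at the two ends of the path at B3LYP-D3(BJ)/def2-SVP in the gas phase. The single points on those minima open with a 4.9 kcal/mol reaction energy in electronic energy between the minima at the two ends of the path at B3LYP-D3(BJ)/6-31G(d)//B3LYP-D3(BJ)/def2-SVP in the gas phase. The second functional enters with a 1.0 kcal/mol reaction energy in electronic energy between the minima at the two ends of the path at M06-2X/6-31G(d)//B3LYP-D3(BJ)/def2-SVP in the gas phase. The same method with another basis set brings a 4.3 kcal/mol reaction energy in electronic energy between the minima at the two ends of the path at M06-2X/def2-TZVP//B3LYP-D3(BJ)/def2-SVP in the gas phase. The third functional supplies a 4.4 kcal/mol reaction energy in electronic energy between the minima at the two ends of the path at PBE0-D3(BJ)/def2-SVP//B3LYP-D3(BJ)/def2-SVP in the gas phase. The fourth supplies a -1.3 kcal/mol reaction energy in electronic energy between the minima at the two ends of the path at ωB97M-V/def2-TZVP//B3LYP-D3(BJ)/def2-SVP in the gas phase.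

Each single point can now be placed beside the barrier of the optimisation level, in the same order. For the first single point, set against B3LYP-D3(BJ)/def2-SVP, B3LYP-D3(BJ)/6-31G(d)//B3LYP-D3(BJ)/def2-SVP lowers the barrier, counted from the minimum at the reactant end of the path, by 2.5 kcal/mol, both in electronic energy in the gas phase. For the second, set against B3LYP-D3(BJ)/def2-SVP, M06-2X/6-31G(d)//B3LYP-D3(BJ)/def2-SVP raises the barrier, counted from the minimum at the reactant end of the path, by 1.6 kcal/mol, both in electronic energy in the gas phase. For the third, set against B3LYP-D3(BJ)/def2-SVP, M06-2X/def2-TZVP//B3LYP-D3(BJ)/def2-SVP raises the barrier, counted from the minimum at the reactant end of the path, by 3.5 kcal/mol, both in electronic energy in the gas phase. For the fourth, set against B3LYP-D3(BJ)/def2-SVP, PBE0-D3(BJ)/def2-SVP//B3LYP-D3(BJ)/def2-SVP moves the barrier, counted from the minimum at the reactant end of the path, by 0.0 kcal/mol, which counts as about the same, both in electronic energy in the gas phase. For the fifth, set against B3LYP-D3(BJ)/def2-SVP, ωB97M-V/def2-TZVP//B3LYP-D3(BJ)/def2-SVP moves the barrier, counted from the minimum at the reactant end of the path, by 0.0 kcal/mol, which counts as about the same, both in electronic energy in the gas phase.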